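`C/[C:6](C1CC1)=[S+:5]\[O-:7].COC(=O)[CH:4]=[CH2:8]`

In a ring of five atoms, C6, S5, O7, C4 and C8, the bonds of `C/[C:6](C1CC1)=[S+:5]\[O-:7].COC(=O)[CH:4]=[CH2:8]>>COC(=O)[C@@H:4]1[O:7][S:5][C@@:6](C)(C2CC2)[CH2:8]1` change. The step drawn here, read from left to right, is a 1,3-dipolar cycloaddition of a sulfine (a thiocarbonyl oxide) to an alkene. On the left, C6 bears a methyl and a cyclopropyl group and is doubly bonded to S5, which carries a formal positive charge, while O7 on S5 carries a formal negative charge. The alkene has the methoxycarbonyl group on C4 and a methylene end at C8. The new bonds are C6-C8 and O7-C4, so C6 is joined to the methylene end and O7 to the carbon bearing the ester. C6-S5 drops to a single bond, and C8-C4 drops to a single bond. The transition state in question is exo, with the ester carbonyl group s-cis to the reacting C8-C4 double bond.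

How high is the barrier from the separated molecules to this saddle point? Does that height stay put when bare electronic energy gives way to enthalpy and free energy? And how far does it travel when the same geometries are taken to other levels? To fix the convention, energies are given in electronic energy at ωB97M-V/def2-TZVP//B3LYP-D3(BJ)/def2-SVP in the gas phase, unless something else is named, and a barrier is counted from the separated molecules. On that footing, the calculation finds a barrier of 21.3 kcal/mol in electronic energy above the separated molecules at ωB97M-V/def2-TZVP//B3LYP-D3(BJ)/def2-SVP in the gas phase.

Zero-point energy is the first addition to the electronic energy, and the step then carries a barrier of 22.7 kcal/mol in electronic energy with zero-point energy above the separated molecules at ωB97M-V/def2-TZVP//B3LYP-D3(BJ)/def2-SVP in the gas phase. Beside this stands a second comparison: going from electronic energy to electronic energy with zero-point energy at B3LYP-D3(BJ)/def2-SVP in the gas phase raises the barrier, counted from the separated molecules, by 1.4 kcal/mol. The enthalpy of activation is the difference in enthalpy between the transition state and the separated reactants. For this saddle point, the step has a barrier of 22.1 kcal/mol in enthalpy above the separated molecules at ωB97M-V/def2-TZVP//B3LYP-D3(BJ)/def2-SVP in the gas phase. On the geometry's own footing, going from electronic energy to enthalpy at B3LYP-D3(BJ)/def2-SVP in the gas phase moves the barrier, counted from the separated molecules, by 0.7 kcal/mol, which counts as about the same.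

Free energy comes next, and the same saddle point now carries a barrier of 36.2 kcal/mol in free energy (harmonic, 1 atm) above the separated molecules at ωB97M-V/def2-TZVP//B3LYP-D3(BJ)/def2-SVP in the gas phase. The matching comparison runs as follows in words of the same kind: going from electronic energy to free energy (harmonic, 1 atm) at B3LYP-D3(BJ)/def2-SVP in the gas phase raises the barrier, counted from the separated molecules, by 14.9 kcal/mol. The treatment of the low modes is a further setting, and with it the step has a barrier of 37.0 kcal/mol in free energy (low modes after Grimme, 1 atm) above the separated molecules at ωB97M-V/def2-TZVP//B3LYP-D3(BJ)/def2-SVP in the gas phase. Here, going from electronic energy to free energy (low modes after Grimme, 1 atm) at B3LYP-D3(BJ)/def2-SVP in the gas phase raises the barrier, counted from the separated molecules, by 15.7 kcal/mol. The standard state is the last setting on this road. The harmonic treatment then gives a barrier of 34.3 kcal/mol in free energy (harmonic, 1 M) above the separated molecules at ωB97M-V/def2-TZVP//B3LYP-D3(BJ)/def2-SVP in the gas phase, and its counterpart gives a barrier of 35.1 kcal/mol in free energy (low modes after Grimme, 1 M) above the separated molecules at ωB97M-V/def2-TZVP//B3LYP-D3(BJ)/def2-SVP in the gas phase. For these two, going from electronic energy to free energy (harmonic, 1 M) at B3LYP-D3(BJ)/def2-SVP in the gas phase raises the barrier, counted from the separated molecules, by 13.0 kcal/mol, and going from electronic energy to free energy (low modes after Grimme, 1 M) at B3LYP-D3(BJ)/def2-SVP in the gas phase raises the barrier, counted from the separated molecules, by 13.8 kcal/mol.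

The structures can now stay fixed while the method changes. In the calculation, on the geometries optimised at B3LYP-D3(BJ)/def2-SVP, the saddle point's and those of the minima on both sides, the barrier in electronic energy above the separated molecules in the gas phase comes to 9.6 kcal/mol at B3LYP-D3(BJ)/def2-SVP, 9.9 kcal/mol at B3LYP-D3(BJ)/6-31G(d), 15.6 kcal/mol at M06-2X/6-311+G(d,p), 13.1 kcal/mol at M06-2X/6-31G(d) and 21.3 kcal/mol at ωB97M-V/def2-TZVP. Taken one at a time, set against B3LYP-D3(BJ)/def2-SVP, B3LYP-D3(BJ)/6-31G(d)//B3LYP-D3(BJ)/def2-SVP moves the barrier, counted from the separated molecules, by 0.3 kcal/mol, which counts as about the same, both in electronic energy in the gas phase. For one basis set on the other functional, set against B3LYP-D3(BJ)/def2-SVP, M06-2X/6-31G(d)//B3LYP-D3(BJ)/def2-SVP raises the barrier, counted from the separated molecules, by 3.5 kcal/mol, both in electronic energy in the gas phase. With its partner basis set, set against B3LYP-D3(BJ)/def2-SVP, M06-2X/6-311+G(d,p)//B3LYP-D3(BJ)/def2-SVP raises the barrier, counted from the separated molecules, by 6.0 kcal/mol, both in electronic energy in the gas phase.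

Where does the step lead? The five-membered ring `COC(=O)[C@H:4]1[CH2:8][C@:6](C)(C2CC2)[S:5][O:7]1` closes, with S5 between O7 and C6. The step has a reaction energy in electronic energy between the minima at the two ends of the path at ωB97M-V/def2-TZVP//B3LYP-D3(BJ)/def2-SVP in the gas phase that comes to -20.8 kcal/mol. It also has a reaction energy in electronic energy between the minima at the two ends of the path at B3LYP-D3(BJ)/def2-SVP in the gas phase that comes to -23.5 kcal/mol.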